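`[Cl:3][C:2][Cl:5].CC(C)(c1cccc(F)c1)[C:1]#[CH:8]`

Which bonds are made and which are broken among C1, C2 and C8 is read from the reaction as drawn: `[Cl:3][C:2][Cl:5].CC(C)(c1cccc(F)c1)[C:1]#[CH:8]>>CC(C)(c1cccc(F)c1)[C:1]1=[CH:8][C@@:2]1([Cl:3])[Cl:5]`. The step drawn here, read from left to right, is an addition of a singlet carbene to an alkyne (a cyclopropene forms). Two molecules stand on the left. One is dichlorocarbene, `[Cl:3][C:2][Cl:5]`, in which C2 carries Cl3 and Cl5 and no further atom, so that this carbon has two neighbours and no hydrogen. The other is a terminal alkyne, `[CH:8]#[C:1]C(C)(C)c1cccc(F)c1`, with a triple bond between C1 and C8. C8 is the open end of that alkyne and bears one hydrogen. C1 bears a saturated carbon that has no hydrogen of its own; this carbon carries two methyl groups and a phenyl ring, and the ring has a fluorine meta to the point of attachment. The two alkyne carbons thus differ as drawn: one holds a hydrogen, the other a carbon substituent. One molecule stands on the right, `CC(C)([C:1]1=[CH:8][C:2]1([Cl:3])[Cl:5])c1cccc(F)c1`, and every atom of the two reactants is found in it, with nothing split off. This product holds a three-membered ring with one double bond in the ring. Two bonds are new on the product side: C2-C8 forms, and C2-C1 forms. Each of them joins the carbene carbon to one alkyne carbon. No bond is gone as drawn. C1-C8 is a triple bond on the left and a double bond on the right. In the product C2 has four neighbours, namely C1, C8, Cl3 and Cl5. By reaction energy is meant the difference between the separate, relaxed molecules of the two sides; one set of geometries, optimised at B3LYP-D3(BJ)/def2-SVP, serves both levels; the comparison is of electronic energies in the gas phase. This step's reaction energy reads -70.7 kcal/mol at M06-2X/def2-TZVP and -68.3 kcal/mol at ωB97M-V/def2-TZVP; the shift is +2.4 kcal/mol. For this class (239 counted steps), the median shift is +2.7 kcal/mol, with eight of ten between +1.9 kcal/mol and +3.4 kcal/mol; this step, one of those counted, lies inside that span. For a further step in this class, the class's rule gives its reaction energy at ωB97M-V/def2-TZVP as the one at M06-2X/def2-TZVP plus 2.7 kcal/mol, allowing 0.8 kcal/mol, as far as that span reaches from the median; that margin is on the change of level alone. For this step the rule yields -70.7 kcal/mol plus 2.7 kcal/mol, that is -68.0 kcal/mol; at ωB97M-V/def2-TZVP the calculation gives -68.3 kcal/mol; the difference, 0.3 kcal/mol, is inside the margin.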